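`C=CC[N+:7](=[CH2:8])[O-:3].Cl[C:9]#[CH:2]`

Which bonds have to be made and broken? Read C8-C9 and O3-C2 off this reaction: `C=CC[N+:7](=[CH2:8])[O-:3].Cl[C:9]#[CH:2]>>C=CC[N:7]1[CH2:8][C:9](Cl)=[CH:2][O:3]1`. The step drawn here, read from left to right, is a 1,3-dipolar cycloaddition of a nitrone to an alkyne.

What are you looking at on the left? The nitrone `C=CC[N+:7](=[CH2:8])[O-:3]` has an allyl group on N7, a positive formal charge on that nitrogen, a double bond from N7 to the methylene carbon C8, and a single bond from N7 to O3, which carries the negative formal charge. Its partner, `[CH:2]#[C:9]Cl`, is an alkyne with C9 and C2 at the two ends of its triple bond. And on the right? You have one neutral molecule, `C=CC[N:7]1[CH2:8][C:9](Cl)=[CH:2][O:3]1`, with a five-membered ring of N7, C8, C9, C2 and O3. New in it are C8-C9 and O3-C2. What is gone? No bond breaks outright: C8-N7 drops to a single bond, and C9-C2, triple on the left, stands as a double bond on the right. In the ring, C9 carries the chlorine, C2 one hydrogen and C8 two hydrogens.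

Both levels are run on one set of geometries, from B3LYP-D3(BJ)/def2-SVP; all energies are electronic energies in the gas phase; by reaction energy is meant the difference between the separate, relaxed molecules of the two sides. The reaction energy of this step is -49.7 kcal/mol at B3LYP/def2-SVP, -55.2 kcal/mol at B3LYP-D3(BJ)/def2-SVP, a shift of -5.5 kcal/mol. Over 416 counted steps of this class, shifts run from -8.7 kcal/mol to -5.4 kcal/mol in eight cases of ten, with a median of -6.9 kcal/mol; this step is among those counted and lies inside that span. On a further step of the class, the class's rule gives its reaction energy at B3LYP-D3(BJ)/def2-SVP as the one at B3LYP/def2-SVP less 6.9 kcal/mol, with a margin of 1.8 kcal/mol (how far the span above reaches from its median); the margin tells how well the one level can stand in for the other in this class, not how accurate either is. Applied to this step, the rule turns -49.7 kcal/mol into -56.6 kcal/mol (less 6.9 kcal/mol); at B3LYP-D3(BJ)/def2-SVP the calculation gives -55.2 kcal/mol; 1.4 kcal/mol apart, inside the margin.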